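How far does the barrier of this step move between the two kinds of calculation, and what should I allow for on a next step of the same class?

Start with the drawing, `C=[N:9][N@H+:5]([O-:4])[C:1](N)=O>>C=[N:9][NH:5][O:4][C:1](N)=O`, and the groups at its reacting atoms: N5 bears a hydrogen and a formal positive charge, O4 bears a formal negative charge and is bonded to N5 alone, and C1 is a carbonyl carbon with an amino group. In this step a carbon-oxygen bond forms and a carbon-nitrogen bond breaks; the steps of its class, steps that start from one molecule, taken from a public data set and computed anew, all share this pattern of bonds between the same elements. In the steps of one class the same bonds change and the same ones share an atom; the members have at most 10 non-hydrogen atoms.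

The reactant is one open-chain molecule, and its two formal charges stand on neighbouring atoms. N5 has four neighbours: its hydrogen, O4, C1 and N9. N9 is an imine nitrogen, joined by a double bond to a methylene end. C1, with its carbonyl oxygen and its amino group, forms a carbamoyl group attached to N5. As drawn, one bond forms and one breaks. The new bond C1-O4 joins the negatively charged oxygen to the carbonyl carbon, and N5-C1 breaks. The product carries no formal charge on any atom; what is new in it is O4 as the link between N5 and C1, with the carbamoyl group now on oxygen.

Counted from the minimum at the reactant end of the path: electronic energies, gas phase, geometries from B3LYP-D3(BJ)/def2-SVP throughout. This step's barrier is 31.0 kcal/mol at B3LYP-D3(BJ)/def2-SVP and 28.3 kcal/mol at ωB97M-V/def2-TZVP: it moves by -2.7 kcal/mol. The class's own record, 145 steps computed alike: a median move of +0.6 kcal/mol, eight of ten from -2.4 kcal/mol to +2.8 kcal/mol: this step lies under the lower end of that span. The class's median move, +0.6 kcal/mol, is smaller than the allowance, so it is the allowance that counts; the barrier at ωB97M-V/def2-TZVP of a next step computed alike is estimated by its barrier at B3LYP-D3(BJ)/def2-SVP with the class's median added, give or take 3.0 kcal/mol: it held in eight of ten or more of these steps. Taken as it is, this step's barrier at B3LYP-D3(BJ)/def2-SVP misses the one at ωB97M-V/def2-TZVP by 2.7 kcal/mol; the sum with the median, 31.6 kcal/mol, is 3.3 kcal/mol off, outside the allowance; on this step the median added makes the miss larger, not smaller. This step is itself among the 145 steps counted.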